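Let us start with what the forecaster could see, and what not. On the board it had the two drawn structures, `CC[CH2:8][NH:9][CH:7]=[O:5]` and `[H]/[N:9]=[CH:7]/[O:5][CH2:8]CC`, the list of the bonds that change, the level, the medium and the question. It had no energy, no length and no bond order from any calculation.

We read the drawing ourselves for a moment. The propyl group hangs on N9 through its methylene carbon C8. N9 is joined to the formyl carbon C7, and C7 carries O5. In the product C8 sits on O5, and N9 keeps its hydrogen. C8-N9 breaks and C8-O5 forms. Drawn, N9-C7 rises to a double bond and C7-O5 drops to a single bond. Nothing enters the molecule and nothing leaves it, so the four atoms C8, N9, C7 and O5 have to close a ring at the saddle point, with C8 as the atom that travels.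

Now the forecast. The forecaster reasoned that C8 would have to bridge nitrogen and oxygen within that small ring. It reasoned that a saturated primary carbon could do nothing for a positive charge. It also expected that the oxygen would have to approach C8 from roughly the side where nitrogen still sits, while a clean displacement would come from the back. The forecaster concluded that both partial bonds to C8 should therefore be long and weak at the saddle point. As to the place of the saddle point, the forecaster judged that the two partial bonds would look nearly symmetric, so it guessed a central transition state. On the height, the forecaster argued that such a migration with no acid and no base at hand should cost a very high barrier.

We turn to the optimised geometry, bond by bond. The bond that is given up starts from a C8-N9 distance of 1.46 Å at the reactant end of the path, and at the top of the path we find a C8-N9 distance of 2.25 Å at the transition state. For this stretched bond, the forecast of 2.10 Å for C8-N9 is 0.15 Å shorter than the calculated value and counts as a hit. The bond that is made ends at a C8-O5 distance of 1.44 Å at the product end of the path, and on the way there the saddle point has a C8-O5 distance of 2.17 Å at the transition state. The forecast of 2.05 Å for C8-O5 is 0.12 Å shorter than the calculated value and counts as a hit.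

Lengths tell us where the atoms are; how much bonding is left between them is another question, and for it we need a convention: bond orders are Wiberg bond orders in the IAO basis and charges are IAO charges, at B3LYP-D3(BJ)/def2-SVP. The migrating carbon is tied to its two partners by C8-N9 with a bond order of 0.37 at the transition state and C8-O5 with a bond order of 0.35. The backbone of the ring shows N9-C7 with a bond order of 1.58 and C7-O5 with a bond order of 1.42. Counted as progress, C8-N9 has covered 63% of the way to its product bond order, whereas C8-O5 has covered 38% of the way to its product bond order. Averaged over the pair, the two forming and breaking bonds have made 51% of their change in bond order on average. Where does that place the saddle point along the path? The blind forecast that the transition state would be central holds: the transition state is central.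

We can also ask where the electrons sit while C8 is between its partners. On the nitrogen the calculation has -0.33 e on N9 at the reactant end of the path and -0.52 e on N9 at the transition state. The oxygen carries -0.47 e on O5 at the reactant end of the path and -0.48 e on O5 at the transition state. For the travelling carbon itself we read -0.13 e on C8 at the reactant end of the path and -0.05 e on C8 at the transition state.

What remains is the energy, and here we fix our terms once: the level is M06-2X/def2-TZVP//B3LYP-D3(BJ)/def2-SVP in the gas phase and the energies are given in electronic energy, unless something else is named; a barrier is counted from the minimum at the reactant end of the path. Between amide and imidate the computation yields a 15.9 kcal/mol reaction energy in electronic energy between the minima at the two ends of the path at M06-2X/def2-TZVP//B3LYP-D3(BJ)/def2-SVP in the gas phase. For the climb we have three functionals on the same geometries. One of them gives a barrier of 70.8 kcal/mol in electronic energy above the minimum at the reactant end of the path at B3LYP-D3(BJ)/def2-SVP in the gas phase. A second one returns a barrier of 72.2 kcal/mol in electronic energy above the minimum at the reactant end of the path at ωB97M-V/def2-TZVP//B3LYP-D3(BJ)/def2-SVP in the gas phase. The third, the one that was asked about, gives a barrier of 75.8 kcal/mol in electronic energy above the minimum at the reactant end of the path at M06-2X/def2-TZVP//B3LYP-D3(BJ)/def2-SVP in the gas phase. Against this number, the blind forecast of 65.0 kcal/mol for the barrier in electronic energy above the minimum at the reactant end of the path at M06-2X/def2-TZVP//B3LYP-D3(BJ)/def2-SVP in the gas phase lies 10.8 kcal/mol under the calculated value.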